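The question is which atoms this step joins, which bonds are new on the product side and which are gone, and what sits at the reacting atoms. In `C[C:6]#[N+:9][CH2-:8]`, C6 carries a methyl group and is triple-bonded to N9, which bears the positive formal charge, and C8 is a methylene end with the negative formal charge. In the ketone `C[C:3](C(F)F)=[O:1]`, C3 carries a methyl group and a difluoromethyl group and is double-bonded to O1. The product side is `C[C:6]1=[N:9][CH2:8][O:1][C@@:3]1(C)C(F)F`. As drawn, from left to right, this step is a 1,3-dipolar cycloaddition of a nitrile ylide to a carbonyl group. The ylide contributes C6, N9 and C8 to the product ring, and the ketone contributes C3 and O1. Two bonds form: C6-C3 and C8-O1. They close a five-membered ring of C6, N9, C8, O1 and C3. C3-O1 drops to a single bond, and the carbonyl group is gone. The triple bond of the ylide appears as a double bond in the ring, and the product has no formal charges. In the product, C3 bears O1, C6, the methyl group and the difluoromethyl group, and it is drawn with a defined configuration. C8 is a methylene group between N9 and O1. The energies are electronic, in the gas phase; the two levels differ in how the energy is computed, not in the structures: the geometries are those of B3LYP-D3(BJ)/def2-SVP; each reaction energy is taken between the separate, relaxed molecules of the two sides. This step's reaction energy is -64.2 kcal/mol at M06-2X/def2-TZVP and -65.6 kcal/mol at ωB97M-V/def2-TZVP, a shift of -1.4 kcal/mol. In this class, with 51 steps counted, the shift has a median of -1.4 kcal/mol, eight of ten from -1.8 kcal/mol to -1.0 kcal/mol; this step, one of those counted, lies inside that span. For a further step of this class, the reaction energy at ωB97M-V/def2-TZVP is estimated as the one at M06-2X/def2-TZVP less 1.4 kcal/mol, allowing 0.4 kcal/mol, that span's farthest reach from its median; the margin tells how well the one level can stand in for the other in this class, not how accurate either is. Worked on this step, -64.2 kcal/mol less 1.4 kcal/mol makes -65.6 kcal/mol: the value at ωB97M-V/def2-TZVP, to the tenth.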